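Start with the drawing, `C=[CH:1][C:6](=O)N/[C:4](N)=[CH:7]/N`, and ask what sits on each reacting atom. C6 is an amide carbonyl carbon: it carries an oxygen, the vinyl carbon C1 and the amide nitrogen. That same nitrogen is bonded to C4. C4 also bears an amino group and is drawn with a double bond to C7, which carries an amino group of its own.

Now the product, `C=[CH:1][CH:7](N)[C:4]1(N)N[C:6]1=O`. What has happened? C6-C4 forms, so C6, C4 and the nitrogen between them make a three-membered ring. C6-C1 breaks and C7-C1 forms, so the vinyl group has moved from the carbonyl carbon to C7. C4-C7 drops to a single bond. At the saddle point the reacting atoms C1, C6, C4 and C7 form a ring of four atoms.

What would you say with nothing but these drawings? A forecaster who saw only the structures reasoned that C4 should be the nucleophilic site of the molecule, since nitrogen donors push electron density toward it, but was probably mistaken: only the amino group on C7 does so, while both nitrogens on C4 push toward C7, the likelier nucleophilic carbon. It reasoned that the amide carbonyl carbon would be the electrophile within reach. The forecaster therefore expected C6-C4 to change before C7-C1. The vinyl transfer was expected to come afterwards over the same single saddle point, so that the path would show two distinguishable stages. On cost, the forecaster argued that an amide carbonyl should be a poor electrophile and that the four-centre passage of the vinyl group would be expensive. It thought that the small ring amide would put the product well above the reactant, so the transition state should look like the product and lie late.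

Now walk the computed path from the reactant end. Two conventions come before anything else: energies are given in electronic energy at B3LYP-D3(BJ)/def2-SVP in the gas phase, unless something else is named, and a barrier is counted from the minimum at the reactant end of the path, and the bond orders are of Wiberg's kind, in the IAO basis.

Look at the contact between C4 and the carbonyl carbon, and at the position of the vinyl carbon. 25% into the stretch of the path in which the bonds change, the electronic energy at B3LYP-D3(BJ)/def2-SVP in the gas phase stands at 56.5 kcal/mol above the minimum at the reactant end of the path; C6-C4 is 1.84 Å long (bond order 0.27), C7-C1 is 2.37 Å long (0.05), C6-C1 is 1.52 Å long (0.95).

Next, keep your eye on the same three bonds at the top of the profile. 61% into that stretch the energy stands at 96.4 kcal/mol; C6-C4 is 1.52 Å long (bond order 0.78), C7-C1 is 2.03 Å long (0.43), C6-C1 is 1.82 Å long (0.54).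

Where is the summit on the path? The transition state lies at 61% of the stretch of the path in which the bonds change. On that position, the blind forecast that the transition state would be late does not hold: judged by how far the bond changes have come, the transition state is central.

Do the bonds change one after the other? Each bond has its own midpoint: C6-C4 reaches half of its change at 38% of the stretch of the path in which the bonds change, and C7-C1 reaches half of its change at 65% of that stretch. For the bond that is given up, C6-C1 reaches half of its change at 63% of that stretch. Now the sequence. The blind forecast that C6-C4 would change before C7-C1 along the path holds: along the path C6-C4 changes before C7-C1. As for the number of stages, the forecast that the path would run in two stages does not hold: the path runs in one stage.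

How high is the climb? At the level of the geometry the calculation gives a barrier of 96.4 kcal/mol in electronic energy above the minimum at the reactant end of the path at B3LYP-D3(BJ)/def2-SVP in the gas phase. A second functional with a bigger basis, on the same geometries, yields a barrier of 96.8 kcal/mol in electronic energy above the minimum at the reactant end of the path at ωB97M-V/def2-TZVP//B3LYP-D3(BJ)/def2-SVP in the gas phase. The blind forecast of 52.0 kcal/mol for the barrier in electronic energy above the minimum at the reactant end of the path at B3LYP-D3(BJ)/def2-SVP in the gas phase was 44.4 kcal/mol too low.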